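Which bonds have to be made and broken in `CC/[C:6]([CH3:4])=[CH:3]/[CH:9]=[O:8]>>CC[C:6](=[CH2:4])/[CH:3]=[CH:9]\[OH:8]`? You make H4-O8 and you break H4-C4. The step drawn here, read from left to right, is a [1,5] sigmatropic shift of hydrogen from a methyl group, cis to the carbonyl group, to the oxygen of an enone or enal, giving a dienol. What stands on the left? An open-chain enal of six carbon atoms, with O8 as the aldehyde oxygen on C9. H4 is one of the three hydrogens on C4. An ethyl group stands on C6, and C9 carries one hydrogen of its own. And on the right? An open-chain dienol, also of six carbon atoms, in which O8 is a hydroxyl oxygen holding the former H4 and C4 is a methylene end. What happens to the skeleton between them? C4-C6 rises to a double bond, C6-C3 drops to a single bond, C3-C9 rises to a double bond, and C9-O8 drops to a single bond. Across C3-C9, the product is drawn with O8 and C6 cis. A reaction energy here is the product side's energy less the reactant side's, taken between the reactant and the product, each at its lowest located minimum; the geometries, the harmonic frequencies and the energies all come from one level, B3LYP-D3(BJ)/def2-SVP in the gas phase; in this class one molecule becomes another. This step's reaction energy is 10.7 kcal/mol in electronic energy and 11.5 kcal/mol with zero-point energy: a correction of +0.8 kcal/mol. Every vibration keeps some energy even at absolute zero, its zero-point energy; as many molecules leave as entered, and what changes is how stiff the vibrations are. Class aside, over 14,077 computed steps in which one molecule becomes another, none larger than 26 non-hydrogen atoms, the median correction is 0.0 kcal/mol, four in five from -0.9 kcal/mol to +1.8 kcal/mol; a step of an unknown class can go by its electronic reaction energy alone, give or take 1.8 kcal/mol. In this one class 153 steps are counted: median correction +0.8 kcal/mol, four fifths of them between +0.5 kcal/mol and +1.0 kcal/mol; this step lies inside that range. Knowing the class sharpens the estimate: add 0.8 kcal/mol to the electronic reaction energy of a further step to reach the one with zero-point energy, margin 0.3 kcal/mol (how far that range reaches from its median); it is the correction's spread that the margin measures: how accurate the reaction energy is at this level is another matter. On this step the coarser rule adds nothing: 10.7 kcal/mol against 11.5 kcal/mol computed, 0.8 kcal/mol apart, inside the coarser rule's margin of 1.8 kcal/mol. The class's rule on this step: 10.7 kcal/mol plus 0.8 kcal/mol gives 11.5 kcal/mol, which is the computed value to the tenth; the nearer estimate is the class's.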